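How high is the barrier to turning the chlorophenyl ring of this pyridazinone against the rest of the molecule? Here is the drawing.

`c1(cccc(c1)C(F)(F)F)Nc1sc(-c2[n:9][n:8](-[c:1]3[cH:6]ccc[c:5]3[Cl:4])[c:3]([CH3:7])cc2=O)nn1`

The pyridazinone ring bears a carbonyl oxygen and, on the carbon beside N9, a thiadiazole ring that leads through an amine nitrogen to a phenyl ring with a trifluoromethyl group. The moving part is the bond N8-C1, which joins the pyridazinone to the chlorophenyl ring. The motion is a rotation about the bond that joins two aromatic rings, by way of the flat form. Around N8-C1, N9 is bare, C3 bears a methyl group, C6 bears a hydrogen and C5 bears a chlorine. A neural network potential named OrbMol v2 supplied the geometries and energies.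

Working blind, the forecaster took the start to be far from coplanar, with methyl and chlorine both crowding the bond and little conjugation to reward flatness, as the N8 lone pair already belonged to the pyridazinone ring. Chlorine repelling the N9 lone pair pushed the guess toward a nearly perpendicular minimum, only a little relieved. The flat form in question looked like the kinder of the possible arrangements, as it spared chlorine a passage by the methyl group and sent the small hydrogen on C6 past that methyl instead, while chlorine passed the bare N9. The forecaster judged neither contact severe alone, but both came at once, and chlorine against the N9 lone pair was charged about as much as hydrogen against methyl, though the empty N9 let chlorine bend away. The short bond from N8 to C1 was thought to tighten both contacts, while angle opening at N8 and C1 and some puckering gave relief. Little conjugation seemed on offer at the flat geometry, and the forecaster settled on a moderate barrier, with rotation hindered but not locked.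

Here is what the calculation found. The angle between the two ring planes goes from about 80° before the turn to 2° at the saddle point and to about 80° after the turn. On the twist at the start the forecaster offered 76°, which is about 4° too narrow. At the saddle point C3 faces C6 and N9 faces C5. A second flat form, C3 beside C5, was left out. On the edge where C3 faces C6, the closest contact at the transition state is H7···H6 at 1.87 Å. Where N9 passes C5, the nearest approach is N9···Cl4 at 2.73 Å. N8-C1 is 1.43 Å before the turn, 1.45 Å in the transition structure and 1.43 Å after the turn. The angle N8-C1-C5 reads 124° at the transition state, against 121° before the turn and 120° after the turn. The dihedral angle C3-N8-C1-C5 measures 177° at the saddle. The potential stands in for ωB97M-V with def2-TZVPD.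

Now to the question at the top of this note. Numbers mean gas-phase electronic energy, counted from the starting form, unless noted. The turn takes a climb of 22.3 kcal/mol in electronic energy to the saddle point. The path began from a single initial conformer. The same step costs 24.0 kcal/mol as the free energy of activation at 298 K (Grimme's treatment of low modes). The guess for the barrier in electronic energy, 13.0 kcal/mol, lay 9.3 kcal/mol too low. The end minus the start is 0.1 kcal/mol in electronic energy, too little to call one the lower. In free energy at 298 K the end lies at 0.5 kcal/mol against the start.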